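Cyano groups stand on or next to the reacting atoms in both partners of `N#CC[N:4]=[N+:9]=[N-:6].N#C[C:8](C#N)=[CH2:1]>>N#CC[N:4]1[N:9]=[N:6][CH2:1][C:8]1(C#N)C#N`. As drawn, from left to right, this step is a 1,3-dipolar cycloaddition of an azide to an alkene. In the azide `N#CC[N:4]=[N+:9]=[N-:6]`, N4 carries a cyanomethyl group, whose methylene carbon lies between N4 and the cyano group. The chain of N4, N9 and N6 is drawn with a formal positive charge on the middle atom N9 and a formal negative charge on the terminal atom N6, and N6 bears no substituent. The alkene `N#C[C:8](C#N)=[CH2:1]` has its double bond between C8 and C1: C8 bears two cyano groups, and C1 is a methylene end with two hydrogens. The product `N#CC[N:4]1[N:9]=[N:6][CH2:1][C:8]1(C#N)C#N` is one neutral molecule, containing a five-membered ring of N4, N9, N6, C1 and C8. Two bonds form. Of the two possible pairings, the drawing has N4-C8, which joins the substituted nitrogen to the carbon bearing the cyano groups, and N6-C1, which joins the terminal nitrogen to the methylene end. N4-N9 drops to a single bond, and C8-C1 drops to a single bond. The formal charges on N9 and N6 are gone. C8 is a quaternary centre in the ring, and its two cyano groups stand on the ring atom adjacent to the one carrying the cyanomethyl group. The level is B3LYP-D3(BJ)/def2-SVP in the gas phase, for geometries and harmonic frequencies too; each reaction energy is the difference between the separate, relaxed molecules of the two sides: what the product side has, less what the reactant side has; the class is one in which two molecules become one; each species counts as an ideal gas at 1 atm, 298.15 K. This step's reaction energy: -17.6 kcal/mol in electronic energy, -1.5 kcal/mol in free energy; the correction is +16.1 kcal/mol. +13.8 kcal/mol is the entropy term by itself: two freely moving molecules have become one, which trades translation and rotation for vibration; beside the entropy term stands +2.3 kcal/mol of zero-point energy and thermal enthalpy. Across all classes, over 22,021 computed steps in which two molecules become one (none larger than 28 non-hydrogen atoms), the median correction is +18.1 kcal/mol, four in five from +16.1 kcal/mol to +19.7 kcal/mol; a step of an unknown class can go by this: add 18.1 kcal/mol to its electronic reaction energy, give or take 2.0 kcal/mol. That margin comes from the classes counted, most of them cycloadditions, and does not hold for every class: many steps that join two molecules add only about 15 kcal/mol. Counting this class alone, 636 steps give a median correction of +17.5 kcal/mol, four in five between +16.6 kcal/mol and +18.5 kcal/mol; the step told here stands under that range. The finer rule puts the reaction energy in free energy of a further step of the class at its electronic reaction energy plus 17.5 kcal/mol, margin 1.0 kcal/mol, that range's farthest reach from its median; a margin here is on the correction alone, not on the reaction energy's own accuracy. On this step the coarser rule gives 0.5 kcal/mol against -1.5 kcal/mol computed: 2.0 kcal/mol apart, inside the coarser rule's margin of 2.0 kcal/mol. With the class known, -17.6 kcal/mol plus 17.5 kcal/mol comes to -0.1 kcal/mol, which leaves 1.4 kcal/mol to the computed -1.5 kcal/mol, outside the class's margin of 1.0 kcal/mol; of the two the class's rule lands nearer.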